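In `C[N+:4](C)([O-:5])[CH2:7][CH2:8]C1CCC1>>C[N:4](C)[OH:5].C1CC([CH:8]=[CH2:7])C1`, N4 bears two methyl groups, the oxygen O5 and the methylene carbon C7, and the drawing gives N4 a formal positive charge and O5 a formal negative charge. The step drawn here, read from left to right, is a Cope elimination. The reactant is a tertiary amine oxide whose nitrogen carries a two-carbon chain, C7 and C8, and that chain ends in a cyclobutyl group, a four-membered ring of carbon atoms. C8 is a second methylene carbon: it is bonded to C7, to one carbon of that ring, to the hydrogen H8 and to a further hydrogen. The atoms O5, N4, C7, C8 and H8 are linked in one unbranched run of single bonds. One bond forms and two break: H8-O5 forms, while H8-C8 and C7-N4 break. One molecule gives two. In dimethylhydroxylamine, `C[N:4](C)[OH:5]`, O5 now bears the former H8 as a hydroxyl group, and both N4 and O5 are without formal charge. In vinylcyclobutane, `[CH2:7]=[CH:8]C1CCC1`, C8-C7 rises to a double bond, which makes C7 a methylene end of the new alkene.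

In this class one molecule passes through the saddle point; level, geometries and harmonic frequencies: B3LYP-D3(BJ)/def2-SVP; an ideal gas, 298.15 K, 1 atm; barriers count from the reactant at its lowest located minimum. From electronic to Gibbs free energy a barrier adds three changes: zero-point energy, thermal enthalpy, and entropy times minus the temperature. A barrier of 14.2 kcal/mol in free energy stands beside this step's electronic barrier of 19.4 kcal/mol: the correction is -5.2 kcal/mol. -0.6 kcal/mol is the entropy term by itself: translation and nearly all rotation of the single molecule carry through to the saddle point unchanged. Over 86 counted steps of the class: a median correction of -4.5 kcal/mol, -5.5 kcal/mol to -3.5 kcal/mol for four in five; this step's correction lies inside that range. For a further step of the class: its electronic barrier less 4.5 kcal/mol, margin 1.0 kcal/mol: enough in at least four of five counted steps. On this step the rule predicts 14.9 kcal/mol, the calculation finds 14.2 kcal/mol, 0.7 kcal/mol away, inside the margin. B3LYP-D3(BJ)/def2-SVP puts this step's electronic barrier too low: on the same geometries ωB97M-V/def2-TZVP gives 27.5 kcal/mol.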